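Look at the bond to be made and the bond to be broken in `C[SiH:7](C)[O:3]/[CH:5]=[CH:1]\[C:8](c1ccccc1F)=[O:9]>>C[SiH:7](C)[O:9]/[C:8](c1ccccc1F)=[CH:1]\[CH:5]=[O:3]`: O9-Si7 forms and O3-Si7 breaks. As drawn, from left to right, this step is a 1,5-shift of a silyl group between the two oxygens of a silyl enol ether of a 1,3-dicarbonyl compound.

What do you have on the left? Begin at the silicon. Si7 carries two methyl groups and one hydrogen, and its fourth bond goes to O3. O3 is bonded to C5, a carbon with one hydrogen, and C5 has a double bond to C1, which also carries one hydrogen. C1 is joined by a single bond to C8, the carbonyl carbon, and C8 has its double bond to O9. The third bond at C8 goes to a benzene ring with a fluorine on the ring carbon next to the point of attachment. The double bond C1-C5 is drawn with O3 and C8 on the same side. So you are looking at a chain of five atoms, O3, C5, C1, C8 and O9, with the silicon on one end of it.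

What changes along that chain? All four of its bonds change their drawn order. C5-O3 rises to a double bond, C1-C5 drops to a single bond, C8-C1 rises to a double bond, and O9-C8 drops to a single bond. Does any hydrogen change its place? No: the silicon keeps its two methyl groups and its hydrogen, and the fluorinated ring stays on C8. And what is new in the product? C5 is now an aldehyde carbon, and C8 now bears the silylated oxygen O9 beside the ring, with O9 and C5 drawn on the same side of the new double bond.

Electronic energies in the gas phase, barriers from the reactant at its lowest located minimum; both levels on geometries from B3LYP-D3(BJ)/def2-SVP. 7.3 kcal/mol at B3LYP-D3(BJ)/def2-SVP, 7.4 kcal/mol at ωB97M-V/def2-TZVP: this step's barrier moves by +0.1 kcal/mol between the two. Its class, 100 steps computed alike, has a median of +0.1 kcal/mol for that change, with eight of ten from -0.4 kcal/mol to +0.6 kcal/mol: this step lies inside that span. A small median move, +0.1 kcal/mol: what counts on a next step of this class computed alike is the allowance, 0.5 kcal/mol around the barrier at B3LYP-D3(BJ)/def2-SVP with the median added: it held in eight of ten or more of these steps. On this step itself 7.3 kcal/mol with the median added gives 7.4 kcal/mol, 0.0 kcal/mol from the 7.4 kcal/mol at ωB97M-V/def2-TZVP: within that allowance; taken as it is, the barrier at B3LYP-D3(BJ)/def2-SVP misses that at ωB97M-V/def2-TZVP by 0.1 kcal/mol; this step is itself among the 100 steps counted.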